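In `[CH:4]#[N+:7][NH-:5]` the terminal carbon C4 and the terminal nitrogen N5 each carry one hydrogen, and the central N7 bears the formal positive charge. In `O=C(C(F)(F)F)[CH:6]=[CH2:9]` the alkene carbon C6 carries the ketone carbonyl with its trifluoromethyl group, while C9 is an unsubstituted methylene end. The bond C4-C9 forms and the bond N5-C6 forms in the same step, giving the ring of `O=C(C(F)(F)F)[C@H:6]1[NH:5][N:7]=[CH:4][CH2:9]1`. At the transition state the reacting atoms make a ring of five atoms, and the ketone carbonyl is s-cis to the reacting double bond C6-C9.

The forecaster reasoned that the small dipole would meet an alkene whose empty orbital should be pulled down by the trifluoromethyl ketone. It reasoned that the s-cis arrangement would keep the ketone conjugated with the forming bonds, so the cost of reaching the saddle point should lie below that of an unactivated alkene. The forecaster argued that the reaction should release energy because two pi bonds would be traded for two sigma bonds. It thought that the dipole would give up its dipolar character and that the new ring would be relaxed.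

One convention comes before any energy: unless something else is named, an energy here is an electronic energy at ωB97M-V/def2-TZVP on geometries from B3LYP-D3(BJ)/def2-SVP in the gas phase, and a barrier is counted from the separated molecules. The calculation finds a barrier of -0.8 kcal/mol in electronic energy above the separated molecules at ωB97M-V/def2-TZVP//B3LYP-D3(BJ)/def2-SVP in the gas phase. On the height of the saddle point: the blind forecast of 9.0 kcal/mol for the barrier in electronic energy above the separated molecules at ωB97M-V/def2-TZVP//B3LYP-D3(BJ)/def2-SVP in the gas phase lies 9.8 kcal/mol over the calculated value. The blind forecast of -50.0 kcal/mol for the reaction energy in electronic energy between the separate, relaxed molecules of the two sides at ωB97M-V/def2-TZVP//B3LYP-D3(BJ)/def2-SVP in the gas phase lies 16.5 kcal/mol over the calculated value.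

The kinds of energy come next. With vibrations included, going from electronic energy to electronic energy with zero-point energy at B3LYP-D3(BJ)/def2-SVP in the gas phase raises the barrier, counted from the separated molecules, by 1.7 kcal/mol. As for the thermal terms, going from electronic energy to enthalpy at B3LYP-D3(BJ)/def2-SVP in the gas phase moves the barrier, counted from the separated molecules, by 0.9 kcal/mol, which counts as about the same. The free energy appears as a barrier of 13.0 kcal/mol in free energy (harmonic, 1 atm) above the separated molecules at ωB97M-V/def2-TZVP//B3LYP-D3(BJ)/def2-SVP in the gas phase. In the treatment of low modes after Grimme, the entropy of each vibration lies between that of a harmonic oscillator and that of a free rotor, closer to the rotor the softer the vibration, while zero-point energy and enthalpy stay harmonic. This treatment yields a barrier of 13.3 kcal/mol in free energy (low modes after Grimme, 1 atm) above the separated molecules at ωB97M-V/def2-TZVP//B3LYP-D3(BJ)/def2-SVP in the gas phase. Changing the standard state of the harmonic value leaves a barrier of 11.1 kcal/mol in free energy (harmonic, 1 M) above the separated molecules at ωB97M-V/def2-TZVP//B3LYP-D3(BJ)/def2-SVP in the gas phase.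

What remains is the question from where the count starts. With the second starting point the saddle point shows a barrier of 4.8 kcal/mol in electronic energy above the complex of the two partners at ωB97M-V/def2-TZVP//B3LYP-D3(BJ)/def2-SVP in the gas phase.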